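Question: for the step `O=[S@@:7]1[CH2:6][CH:5]=[CH:4][C@H:3](c2cccc(F)c2)[O:1]1>>O=[S:7]=[O:1].Fc1cccc(/[CH:3]=[CH:4]\[CH:5]=[CH2:6])c1`, how high is the barrier, and what does the transition state look like?

The forecaster pictured the six-membered ring coming apart in a single concerted event, with the electrons flowing around the ring. As drawn, from left to right, this step is a retro-hetero-Diels-Alder loss of sulfur dioxide from a sultine to a diene.

As drawn, the ring holds O1, S7, C6, C5, C4 and C3, and a second oxygen is bonded to S7 outside the ring. C3 bears the fluorinated aryl ring and is bonded to O1, while C6 is a methylene end bonded to S7. The drawn double bond of the ring lies between C4 and C5. C3-O1 and C6-S7 break, C5-C4 drops to a single bond, and C6-C5 and C4-C3 rise to double bonds. O1-S7 rises to a double bond as well. The products are sulfur dioxide and an aryl diene.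

The forecaster reasoned that the aryl ring on C3 would stabilize the partial positive or radical character developing there. The forecaster judged the meta fluorine too remote to matter much. C3-O1 should therefore stretch relatively far at the transition state. The forecaster expected C6-S7 at the unsubstituted methylene C6 to lag. The forecaster reasoned that a carbon-sulfur bond would be intrinsically long; it expected C6-S7 to remain the longer distance at the transition state. The forecaster judged the loss of sulfur dioxide to be thermally accessible. It reasoned that the gain of a conjugated aryl diene and a very stable small molecule would lower the barrier compared with an all-carbon case. It expected a central transition state, with the bond changes midway between reactant and products.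

The answer begins with the geometry. The calculation locates a saddle point with a single imaginary frequency of 371i cm-1. The carbon-sulfur bond runs from C6-S7 at 1.88 Å at the reactant end of the path to C6-S7 at 2.27 Å at the transition state. The forecast of 2.45 Å for C6-S7 was 0.18 Å too long. Its carbon-oxygen counterpart goes from C3-O1 at 1.44 Å at the reactant end of the path to C3-O1 at 1.99 Å at the transition state. The forecast of 2.15 Å for C3-O1 was 0.16 Å too long. The motion across the saddle point divides as follows: of the stretching of the two breaking bonds in the imaginary mode, C6-S7 makes up 33%, and of the stretching of the two breaking bonds in the imaginary mode, C3-O1 makes up 67%.

The second item of the answer is the electronic state of these bonds. By bond order is meant the Wiberg bond order in the IAO basis, by charge the IAO charge, at B3LYP-D3(BJ)/def2-SVP. The two breaking bonds carry a C6-S7 bond order of 0.44 at the transition state and a C3-O1 bond order of 0.38. How far have they come? C6-S7 has made 50% of its change in bond order, and C3-O1 has made 60% of its change in bond order. The two breaking bonds have made 55% of their change in bond order on average. The pair shows a synchronicity of 0.91 at the transition state. The blind forecast that the transition state would be central holds: the transition state is central. Along the path the bonds change in one stage.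

The rest of the ring belongs to the same picture of the saddle point. The carbon chain between the two breaking bonds shows a C6-C5 bond order of 1.37 at the transition state, a C4-C3 bond order of 1.33 and a C5-C4 bond order of 1.49. The ring link between oxygen and sulfur has an O1-S7 bond order of 1.10. The ring oxygen goes from -0.57 e on O1 at the reactant end of the path to -0.69 e on O1 at the transition state. The sulfur atom goes from 1.24 e on S7 at the reactant end of the path to 1.25 e on S7 at the transition state.

The last item of the answer is the energy. For what follows, unless something else is named, an energy here is an electronic energy at ωB97M-V/def2-TZVP on geometries from B3LYP-D3(BJ)/def2-SVP in the gas phase, and a barrier is counted from the reactant at its lowest located minimum. This step's numbers are for its exo transition state. The step as a whole carries a 7.6 kcal/mol reaction energy in electronic energy between the separate, relaxed molecules of the two sides at ωB97M-V/def2-TZVP//B3LYP-D3(BJ)/def2-SVP in the gas phase. The effect of a surrounding medium is the next question. Going from the gas phase to the SMD (solvation model based on density) continuum model of toluene at B3LYP-D3(BJ)/def2-SVP, in electronic energy, moves the barrier, counted from the reactant at its lowest located minimum, by 0.3 kcal/mol, which counts as about the same. Going from the gas phase to the SMD (solvation model based on density) continuum model of acetonitrile at B3LYP-D3(BJ)/def2-SVP, in electronic energy, moves the barrier, counted from the reactant at its lowest located minimum, by 0.5 kcal/mol, which counts as about the same. The height of the barrier itself depends on the method applied to the same structures. On the geometries optimised at B3LYP-D3(BJ)/def2-SVP, the saddle point's and those of the minima on both sides, the barrier in electronic energy above the reactant at its lowest located minimum in the gas phase comes to 21.1 kcal/mol at B3LYP-D3(BJ)/def2-SVP, 19.9 kcal/mol at B3LYP-D3(BJ)/6-31G(d), 30.5 kcal/mol at M06-2X/6-31G(d), 23.3 kcal/mol at PBE0-D3(BJ)/def2-TZVP and 27.5 kcal/mol at ωB97M-V/def2-TZVP. The blind forecast of 26.0 kcal/mol for the barrier in electronic energy above the reactant at its lowest located minimum at ωB97M-V/def2-TZVP//B3LYP-D3(BJ)/def2-SVP in the gas phase was 1.5 kcal/mol too low, which counts as a hit.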